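A: What happens in `[CH2:8]=[CH:3][CH:2]=[O:7].CCO[CH:4]=[CH2:6]>>CCO[C@H:4]1[O:7][CH:2]=[CH:3][CH2:8][CH2:6]1`, and what does its barrier come to?

B: As drawn, from left to right, this step is a hetero-Diels-Alder reaction of a heterodiene with an alkene. Two bonds have to be made: C8-C6 and O7-C4. The heterodiene is the chain C8, C3, C2, O7 of an unsaturated aldehyde: C8 is its terminal methylene end, and O7 is the carbonyl oxygen on C2, which carries one hydrogen. The alkene is an enol ether: C6 is its methylene end, and C4 carries one hydrogen and the ethoxy group. C8-C3 drops to a single bond, C2-O7 drops to a single bond, and C6-C4 drops to a single bond, while C3-C2 rises to a double bond. The product has a new six-membered ring: C4 now bears O7 beside its ethoxy group and hydrogen, a stereocentre as drawn, and C8 and C6 are ring methylene groups.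

Both barriers count from the separated molecules, at B3LYP-D3(BJ)/def2-SVP in the gas phase, with geometries and harmonic frequencies of that level; in this class two molecules meet at the saddle point. At absolute zero the vibrations still hold energy, the zero-point energy; its change up to the saddle point corrects the electronic barrier. With zero-point energy the barrier of this step reads 12.8 kcal/mol, in electronic energy 10.7 kcal/mol: they differ by the correction, +2.1 kcal/mol. The class is counted over 153 steps: their median correction is +1.7 kcal/mol, and four in five of them fall between +1.4 kcal/mol and +2.0 kcal/mol; the step told here lies over that range. With only the electronic barrier of a further step in hand: add 1.7 kcal/mol, keep 0.3 kcal/mol as margin; at least four of five counted steps lay inside. On this step the rule predicts 12.4 kcal/mol, the calculation finds 12.8 kcal/mol, 0.4 kcal/mol away, outside the margin. On the same geometries the more reliable ωB97M-V/def2-TZVP gives this step an electronic barrier of 17.9 kcal/mol.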